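How high is the barrier for this ring to lose sulfur dioxide, and what does its transition state look like?

Let us take that slowly, beginning with what a forecaster had in hand. It could see the structures, the list of changing bonds, the level and the medium, and it could see none of the calculation's numbers. The drawing it worked from is this: `COc1ccc([C@:4]2(C)[CH:1]=[CH:7][CH2:6][S:3]2(=O)=O)cc1>>COc1ccc(/[C:4](C)=[CH:1]/[CH:7]=[CH2:6])cc1.O=[S:3]=O`. The step drawn here, read from left to right, is a cheletropic loss of sulfur dioxide from a 3-sulfolene to a diene.

Read the left side with me. The reactant holds a five-membered ring. Its members are S3, C4, C1, C7 and C6, with a double bond between C1 and C7 and two oxygens on the sulfur. C4 carries a methyl group and a para-methoxyphenyl group, while C6 is a plain methylene. Now the right side. Both C4-S3 and C6-S3 break. C4-C1 rises to a double bond, C7-C6 rises to a double bond, and C1-C7 drops to a single bond.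

The forecaster expected the two carbon-sulfur bonds to behave differently. It reasoned that partial radical or cationic character at C4 would be stabilised by the aryl and methyl groups. The forecaster judged that C6 would have no such stabilisation. It expected C4-S3 to stretch considerably further than C6-S3 at the transition state. For the energy, the forecaster reasoned from the unsubstituted parent ring as its reference. It expected the aryl and methyl groups at C4 to lower the barrier below that reference. The forecaster reasoned that the diene would be only partly formed and that one carbon-sulfur bond would remain substantially intact. It concluded that the transition state would be central.

Now to the calculation, one item at a time. Take the bond at the substituted carbon. The computed path has C4-S3 at 1.92 Å at the reactant end of the path and C4-S3 at 2.49 Å at the transition state. The forecast of 2.60 Å for C4-S3 came out 0.11 Å too long, which counts as a hit.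

The methylene side comes next. There the optimised structures give C6-S3 at 1.84 Å at the reactant end of the path and C6-S3 at 2.25 Å at the transition state. The forecast of 2.22 Å for C6-S3 came out 0.03 Å too short, which counts as a hit. C6-S3 at the transition state, 2.25 Å, is shorter than C4-S3, 2.49 Å.

A word on the measures we use from here on: charges are IAO charges and bond orders are Wiberg bond orders in the IAO basis, at B3LYP-D3(BJ)/def2-SVP. As for the course of the step, along the path the bonds change in one stage. The two breaking bonds carry a C4-S3 bond order of 0.23 at the transition state and a C6-S3 bond order of 0.38. Along the carbon chain the calculation has a C4-C1 bond order of 1.30, a C7-C6 bond order of 1.34 and a C1-C7 bond order of 1.53. In terms of progress, C4-S3 has made 68% of its change in bond order, and C6-S3 has made 50% of its change in bond order. On average the two breaking bonds stand at 59% of their change in bond order. That brings us to the place of the saddle point on the path. The blind forecast that the transition state would be central holds: the transition state is central.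

Energies are the last thing to look at. Energies are given in electronic energy at ωB97M-V/def2-TZVP//B3LYP-D3(BJ)/def2-SVP in the gas phase, unless something else is named, and a barrier is counted from the minimum at the reactant end of the path. For the step as a whole the calculation arrives at a reaction energy in electronic energy between the minima at the two ends of the path at ωB97M-V/def2-TZVP//B3LYP-D3(BJ)/def2-SVP in the gas phase that comes to 9.7 kcal/mol. For the climb itself the computed value is a barrier of 31.8 kcal/mol in electronic energy above the minimum at the reactant end of the path at ωB97M-V/def2-TZVP//B3LYP-D3(BJ)/def2-SVP in the gas phase. The blind forecast of 28.0 kcal/mol for the barrier in electronic energy above the minimum at the reactant end of the path at ωB97M-V/def2-TZVP//B3LYP-D3(BJ)/def2-SVP in the gas phase came out 3.8 kcal/mol too low.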